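What could the forecaster see? The structures, the bonds that change, the level and the medium. What could it not see? Any number of the calculation. Here is the step as drawn: `c1(OC)cc(cc(c1OC)OC)N1[C@@H]([C@@H](c2ccsc2)C1=O)c1cc([c:4](OC)[cH:8][cH:2]1)O.F[C:5](F)F>>F[C:5](F)(F)[C@H:8]1[CH:2]C([C@H]2N(c3cc(c(c(OC)c3)OC)OC)C([C@@H]2c2cscc2)=O)=CC(O)=[C:4]1OC`.

The drawing shows an attack of a small carbon radical at a carbon of a six-membered aromatic ring.

Read the drawing with me. C5 is the carbon that bears three fluorines. C8 is a ring carbon with one hydrogen, bonded to C4 and to C2, and C4 carries the methoxy group. Which bond forms? C8-C5, and nothing is drawn as breaking. In the product C8 bears both its hydrogen and the trifluoromethyl group, and the unpaired electron is drawn on C2. C8-C2 and C4-C8 are ring bonds of the reactant, and each becomes a single bond in the product.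

What did the forecaster make of this? It reasoned that the trifluoromethyl radical was strongly electrophilic. It argued that the methoxy and hydroxyl groups pushed electron density onto C8 (mistakenly for the hydroxyl, which is meta to C8, so only the ortho methoxy group donates there), and it thought that this polar match would bring the barrier below the one for plain benzene. The forecaster assumed that some distortion of the ring still had to be paid for, so the barrier should stay positive.

And the transition state? The forecaster argued that the new carbon-carbon bond more than paid for the lost pi bonding of the ring, and it pictured an early transition state. It expected the forming C8-C5 bond to be long there, and it thought the activated ring might stretch that bond a little further.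

Now to the calculation, and you need its terms. Gas-phase electronic energy is meant, counted from the separated molecules. A neural network potential named OrbMol v2 gave both energies and geometries.

How high is the step? The addition has a barrier that comes to 2.7 kcal/mol, and the blind forecast of 3.0 kcal/mol for the barrier came out 0.3 kcal/mol too high. And the balance of the whole step? The two sides differ by a -21.7 kcal/mol reaction energy between the isolated, relaxed molecules of the two sides. The barrier is that of a single starting conformer.

What do the bonds look like? Take the ring, which gives C8-C2 measuring 1.39 Å in the path's first minimum and a C4-C8 distance of 1.38 Å in the path's first minimum. Now look at the other side of the step, with C8-C5 measuring 1.54 Å in the path's last minimum, a C8-C2 distance of 1.50 Å in the path's last minimum and a C4-C8 distance of 1.50 Å at the path's end. Then comes the picture between them, which has C8-C2 at 1.42 Å at the transition state and a C4-C8 distance of 1.41 Å at the saddle. And the bond that forms? That same picture has C8-C5 at 2.15 Å at the saddle point, and the forecast of 2.32 Å for C8-C5 turned out 0.17 Å too long. The potential was built to copy ωB97M-V/def2-TZVPD. To agree with DFT on steps of this kind, the energy of the separated reactants was raised by four tenths of a kcal/mol.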